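Picture yourself with nothing but two drawings, `C/[C:5](N)=[N:4]\[CH:7](N)[N:3](C)N` on the left and `C[N:3](N)[C:5](C)(N)/[N:4]=[CH:7]/N` on the right. The forecaster thought at once of a nitrogen that hops across a three-atom unit. Let us read the drawings before we follow that thought. N3 bears a methyl group and an amino group. On the left it is bonded to C7, a carbon that also carries a hydrogen and an amino group. On the right it sits on C5, the carbon with a methyl group and an amino group of its own. Between the two carbons stands N4. So N3-C5 forms and C7-N3 breaks. C5-N4 drops to a single bond, and C7-N4 rises to a double bond. At the saddle point the reacting atoms N3, C5, N4 and C7 form a ring of four atoms.

How would the electrons move? The forecaster pictured the lone pair of N3 reaching for C5 from the side, while it pictured the lone pair of N4 pushing in toward C7 to release N3. What should that cost? The forecaster argued that the lone pair would meet C5 at a poor angle and that the conjugation of the starting amidine unit would be disturbed. It reasoned that the amino group on C7 should help by supporting cation-like character there, and that the amino group on C5 should make this carbon a poorer target and slow the attack. From this balance it guessed a costly step. And the look of the saddle point? The forecaster reasoned that one carbon-nitrogen single bond would be traded for another at almost no net change in energy, so that the saddle point should be central. Both partial bonds were expected to be stretched to a like degree, and the forming one was expected to be slightly the longer since C5 was thought to be the less willing carbon.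

Now you may look at the calculation, geometry to begin with. The optimised saddle point has N3-C5 at 2.25 Å at the transition state. The forecast of 2.00 Å for N3-C5 came out 0.25 Å too short. What about the bond that lets go? In the same structure you find C7-N3 at 2.20 Å. For this second distance, the forecast of 1.95 Å for C7-N3 came out 0.25 Å too short.

How far have the bonds come? A word on definitions: bond orders are Wiberg bond orders in the IAO basis and charges are IAO charges, at B3LYP-D3(BJ)/def2-SVP. By that count N3-C5 has covered 31% of the way to its product bond order at the transition state, and C7-N3 has covered 64% of the way to its product bond order. Averaged, the two forming and breaking bonds have made 47% of their change in bond order on average. On the position of the saddle point, the blind forecast that the transition state would be central holds: the saddle point is central.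

How high is the climb? Keep one convention in mind: what follows is electronic energy at ωB97M-V/def2-TZVP on geometries from B3LYP-D3(BJ)/def2-SVP in the gas phase wherever nothing else is named, with each barrier counted from the minimum at the reactant end of the path. The computed path leads over a barrier in electronic energy above the minimum at the reactant end of the path at ωB97M-V/def2-TZVP//B3LYP-D3(BJ)/def2-SVP in the gas phase that comes to 50.4 kcal/mol. The blind forecast of 38.0 kcal/mol for the barrier in electronic energy above the minimum at the reactant end of the path at ωB97M-V/def2-TZVP//B3LYP-D3(BJ)/def2-SVP in the gas phase came out 12.4 kcal/mol too low.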